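`C[C:7](C)=[N+:1]=[N-:3].CCOC(=O)C[C:6]#[CH:4]`

Two methyl groups sit on C7, the carbon end of the diazo unit, and N3 is the far nitrogen. C6 carries a methylene, and that methylene leads on to the ester group. C4 carries one hydrogen. The step as drawn is `C[C:7](C)=[N+:1]=[N-:3].CCOC(=O)C[C:6]#[CH:4]>>CCOC(=O)C[C:6]1=[CH:4][N:3]=[N:1][C:7]1(C)C`. Two bonds form here: C7-C6 and N3-C4. The product holds a ring of five atoms.

The step drawn here, read from left to right, is a 1,3-dipolar cycloaddition of a diazo compound to an alkyne.

I take up a blind forecast made from the structures alone. The forecaster reasoned that the methyl groups on C7 would raise the filled orbital of the diazo compound. The forecaster judged that the methylene between ester group and triple bond would leave the alkyne unactivated. The orbital gap should then be moderate. The barrier should be that of a diazo compound adding to a simple alkyne. The trade of two pi bonds for two new sigma bonds should release energy.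

I fix the convention before any energy. The level is ωB97M-V/def2-TZVP//B3LYP-D3(BJ)/def2-SVP in the gas phase, the energies are given in electronic energy and a barrier is counted from the separated molecules, unless something else is named. The climb to the saddle point comes out as a barrier of 12.5 kcal/mol in electronic energy above the separated molecules at ωB97M-V/def2-TZVP//B3LYP-D3(BJ)/def2-SVP in the gas phase. The blind forecast of 13.0 kcal/mol for the barrier in electronic energy above the separated molecules at ωB97M-V/def2-TZVP//B3LYP-D3(BJ)/def2-SVP in the gas phase lies 0.5 kcal/mol over the calculated value and counts as a hit.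

Now I change the kind of energy, one term at a time. Zero-point energy comes in, and I get a barrier of 14.0 kcal/mol in electronic energy with zero-point energy above the separated molecules at ωB97M-V/def2-TZVP//B3LYP-D3(BJ)/def2-SVP in the gas phase. Enthalpy is next, with a barrier of 13.3 kcal/mol in enthalpy above the separated molecules at ωB97M-V/def2-TZVP//B3LYP-D3(BJ)/def2-SVP in the gas phase. Then comes free energy, with a barrier of 26.0 kcal/mol in free energy (harmonic, 1 atm) above the separated molecules at ωB97M-V/def2-TZVP//B3LYP-D3(BJ)/def2-SVP in the gas phase.

The treatment of low modes after Grimme gives each vibration an entropy between that of a harmonic oscillator and that of a free rotor, closer to the rotor the softer the vibration, while zero-point energy and enthalpy stay harmonic. With that treatment I have a barrier of 27.2 kcal/mol in free energy (low modes after Grimme, 1 atm) above the separated molecules at ωB97M-V/def2-TZVP//B3LYP-D3(BJ)/def2-SVP in the gas phase.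

The standard state is the last thing to change. The harmonic route then gives a barrier of 24.1 kcal/mol in free energy (harmonic, 1 M) above the separated molecules at ωB97M-V/def2-TZVP//B3LYP-D3(BJ)/def2-SVP in the gas phase. The Grimme route gives a barrier of 25.3 kcal/mol in free energy (low modes after Grimme, 1 M) above the separated molecules at ωB97M-V/def2-TZVP//B3LYP-D3(BJ)/def2-SVP in the gas phase.

Now I keep the geometries and change the method. With the saddle point and the minima on both sides kept as optimised at B3LYP-D3(BJ)/def2-SVP, the barrier in electronic energy above the separated molecules in the gas phase comes to 8.9 kcal/mol at B3LYP-D3(BJ)/def2-SVP, 12.4 kcal/mol at M06-2X/6-311+G(d,p), 14.5 kcal/mol at M06-2X/def2-TZVP, 14.5 kcal/mol at ωB97X-D/def2-TZVP and 12.5 kcal/mol at ωB97M-V/def2-TZVP. I go through the shifts one by one. For the first, in electronic energy in the gas phase, the change from B3LYP-D3(BJ)/def2-SVP to M06-2X/6-311+G(d,p)//B3LYP-D3(BJ)/def2-SVP raises the barrier, counted from the separated molecules, by 3.5 kcal/mol. For the second, in electronic energy in the gas phase, the change from B3LYP-D3(BJ)/def2-SVP to M06-2X/def2-TZVP//B3LYP-D3(BJ)/def2-SVP raises the barrier, counted from the separated molecules, by 5.6 kcal/mol. For the third, in electronic energy in the gas phase, the change from B3LYP-D3(BJ)/def2-SVP to ωB97X-D/def2-TZVP//B3LYP-D3(BJ)/def2-SVP raises the barrier, counted from the separated molecules, by 5.6 kcal/mol.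

Where does the step lead? The path has a -50.8 kcal/mol reaction energy in electronic energy between the minima at the two ends of the path at B3LYP-D3(BJ)/def2-SVP in the gas phase. It also has a -56.2 kcal/mol reaction energy in electronic energy between the minima at the two ends of the path at ωB97M-V/def2-TZVP//B3LYP-D3(BJ)/def2-SVP in the gas phase. The step shows a -61.8 kcal/mol reaction energy in electronic energy between the separate, relaxed molecules of the two sides at ωB97M-V/def2-TZVP//B3LYP-D3(BJ)/def2-SVP in the gas phase. The blind forecast of -45.0 kcal/mol for the reaction energy in electronic energy between the separate, relaxed molecules of the two sides at ωB97M-V/def2-TZVP//B3LYP-D3(BJ)/def2-SVP in the gas phase lies 16.8 kcal/mol over the calculated value.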